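Start with what hangs on the reacting atoms of `C[C:2](=[CH2:4])[C:7](C)(C)[CH:9](N)[CH2:5]O`. C4 is the methylene end of a double bond to C2, and C2 also bears a methyl group. C2 is joined to C7, a carbon with two methyl groups of its own and no hydrogen. C7 is joined to C9, which carries the amino group, and C9 is joined to C5, which carries the hydroxyl group and the hydrogen H5. Counting round, C4, C2, C7, C9, C5 and H5 make up the ring of six atoms at the transition state.

The products are `C[C:2]([CH3:4])=[C:7](C)C` and `N/[CH:9]=[CH:5]\O`. To get there C4-H5 forms, while H5-C5 breaks and C7-C9 breaks. C4-C2 drops to a single bond, C7-C2 rises to a double bond and C5-C9 rises to a double bond. One molecule comes apart into an alkene with four methyl groups and a small alkene with the amino and hydroxyl groups on neighbouring carbons.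

From the structures alone, the forecaster pictured a cyclic hydrogen shift that would run in a single passage. It reasoned that the alkene made from C7 and C2 would be well stabilised by its four substituents, and that the amino and hydroxyl groups would feed electron density into the new double bond of the other fragment. The forecaster thought that the amino group would steady C9 as its bond to C7 stretches, and that the hydroxyl group would loosen H5. All this should pull the barrier under that of a plain fragmentation of this kind. On timing, the forecaster argued that hydrogen transfers in cyclic steps of this sort would usually run ahead of the cleavage between heavy atoms, so it expected the new bond to H5 to change before the bond between C7 and C9. The forecaster judged that the transition state would sit midway between the two ends.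

Now to the computed path. Two conventions are needed: energies are given in electronic energy at B3LYP-D3(BJ)/def2-SVP in the gas phase, unless something else is named, and a barrier is counted from the minimum at the reactant end of the path; and by bond order is meant the Wiberg bond order in the IAO basis, by charge the IAO charge.

The thing to look at near the reactant end is where H5 stands between its two carbons and how long the link from C7 to C9 is: at 24% of the stretch of the path in which the bonds change the electronic energy at B3LYP-D3(BJ)/def2-SVP in the gas phase is 27.0 kcal/mol above the minimum at the reactant end of the path, with C4-H5 at 1.98 Å (bond order 0.05), H5-C5 at 1.09 Å (0.89), C7-C9 at 2.02 Å (0.71).

Next, look at the same three bonds at the top of the profile. There, at 70% of that stretch the energy is 46.8 kcal/mol, with C4-H5 at 1.46 Å (bond order 0.40), H5-C5 at 1.33 Å (0.51), C7-C9 at 2.44 Å (0.27). As for its place, the transition state lies at 70% of the stretch of the path in which the bonds change.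

How high is the climb? The path's own answer is a 46.8 kcal/mol barrier in electronic energy above the minimum at the reactant end of the path at B3LYP-D3(BJ)/def2-SVP in the gas phase. On the same geometries the second method yields a 56.2 kcal/mol barrier in electronic energy above the minimum at the reactant end of the path at ωB97M-V/def2-TZVP//B3LYP-D3(BJ)/def2-SVP in the gas phase.

That leaves the reckoning. For the height, the blind forecast of 41.0 kcal/mol for the barrier in electronic energy above the minimum at the reactant end of the path at B3LYP-D3(BJ)/def2-SVP in the gas phase lies 5.8 kcal/mol under the calculated value. The blind forecast that the path would run in one stage holds: the path has a single stage. Regarding the location of the top, the forecast that the transition state would be central holds: judged by how far the bond changes have come, the transition state is central. The sequence of the bonds: the forecast that C4-H5 would change before C7-C9 along the path is one that the numbers lean against: they put C7-C9 ahead, though not by enough on every measure for a firm call.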